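Start with what the drawing shows. In the diene `C=C/C=C/SCC`, labelled `CCS/[CH:8]=[CH:9]/[CH:4]=[CH2:7]`, an ethylthio group sits on C8, while C7 at the other end is an unsubstituted methylene carbon; C9 and C4 lie between them. In the alkene `N#C/C=C/C#N`, labelled `N#C/[CH:6]=[CH:5]/C#N`, C6 and C5 each bear one cyano group. The product `CCS[C@@H:8]1[CH:9]=[CH:4][CH2:7][C@@H:6](C#N)[C@@H:5]1C#N` is a six-membered carbocycle. To reach it, two new bonds are needed: C7-C6 forms and C8-C5 forms. Inside the diene, C7-C4 drops to a single bond and C9-C8 drops to a single bond, whereas C4-C9 rises to a double bond. In the alkene, C6-C5 drops to a single bond. At the saddle point the reacting atoms form a ring of six atoms.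

Before any energy can be trusted, what does it refer to? The convention must be fixed: what follows is electronic energy at B3LYP-D3(BJ)/def2-SVP in the gas phase wherever nothing else is named, with each barrier counted from the separated molecules. The saddle point and the minima on both sides were optimised there, and every other level named below is a single point on those structures.

How high is the barrier, and how does the answer depend on the level asked? For this step, keeping the structures of the saddle point and of the minima on both sides as B3LYP-D3(BJ)/def2-SVP gave them, the barrier in electronic energy above the separated molecules in the gas phase is 7.4 kcal/mol at B3LYP-D3(BJ)/def2-SVP, 20.0 kcal/mol at B3LYP/def2-SVP, 10.1 kcal/mol at M06-2X/6-31G(d), 13.8 kcal/mol at ωB97M-V/def2-TZVP and 12.9 kcal/mol at ωB97X-D/6-311+G(d,p).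

What does each level say about the energy of the reaction itself? The geometry's own level yields a reaction energy in electronic energy between the separate, relaxed molecules of the two sides at B3LYP-D3(BJ)/def2-SVP in the gas phase that comes to -42.9 kcal/mol. With the dispersion term left out one obtains a reaction energy in electronic energy between the separate, relaxed molecules of the two sides at B3LYP/def2-SVP//B3LYP-D3(BJ)/def2-SVP in the gas phase that comes to -31.6 kcal/mol. Next comes a reaction energy in electronic energy between the separate, relaxed molecules of the two sides at M06-2X/6-31G(d)//B3LYP-D3(BJ)/def2-SVP in the gas phase that comes to -49.2 kcal/mol. Then there is a reaction energy in electronic energy between the separate, relaxed molecules of the two sides at ωB97M-V/def2-TZVP//B3LYP-D3(BJ)/def2-SVP in the gas phase that comes to -46.3 kcal/mol. The remaining level returns a reaction energy in electronic energy between the separate, relaxed molecules of the two sides at ωB97X-D/6-311+G(d,p)//B3LYP-D3(BJ)/def2-SVP in the gas phase that comes to -46.5 kcal/mol.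

What is the share of the dispersion term in the barrier? Here, at B3LYP-D3(BJ)/def2-SVP, in electronic energy, the D3(BJ) dispersion term lowers the barrier, counted from the separated molecules, by 12.6 kcal/mol. And how does each remaining level stand against the geometry's own? As computed, going from B3LYP-D3(BJ)/def2-SVP to M06-2X/6-31G(d)//B3LYP-D3(BJ)/def2-SVP, in electronic energy in the gas phase, raises the barrier, counted from the separated molecules, by 2.7 kcal/mol. Likewise, going from B3LYP-D3(BJ)/def2-SVP to ωB97M-V/def2-TZVP//B3LYP-D3(BJ)/def2-SVP, in electronic energy in the gas phase, raises the barrier, counted from the separated molecules, by 6.4 kcal/mol. Finally, going from B3LYP-D3(BJ)/def2-SVP to ωB97X-D/6-311+G(d,p)//B3LYP-D3(BJ)/def2-SVP, in electronic energy in the gas phase, raises the barrier, counted from the separated molecules, by 5.5 kcal/mol.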